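The reacting atoms of `CC1=N[CH2:5][CH2:7][O:1]1>>C/C(=N/[CH3:5])[O+:1]=[CH-:7]` are two neighbouring ring carbons and what they carry: C5 bears two hydrogens and the ring nitrogen, and C7 bears two hydrogens, H7 among them, and O1. The steps of one class all share one pattern of changing bonds between the same elements; in this step a carbon-hydrogen bond forms, a carbon-carbon bond breaks, a carbon-hydrogen bond breaks and a carbon-oxygen single bond becomes a double bond; the members are steps that start from one molecule, taken from two public data sets and computed anew. The class takes in which changing bonds share an atom and leaves out all else in a structure; in size the members go up to 10 non-hydrogen atoms. The reactant is an oxazoline, a five-membered ring of O1, C7, C5, the nitrogen and one further carbon. That further carbon carries a methyl group, a double bond to the nitrogen and a single bond to O1. In this step the C7-H7 bond breaks and the C5-H7 bond forms. The C5-C7 bond breaks in the same step, and this opens the ring. The C7-O1 bond rises to a double bond. At the saddle point three of the four named atoms form a ring, and the fourth lies outside it. The product is an open chain: C5 is now a methyl group on the nitrogen, C7 bears one hydrogen and a formal negative charge, and O1 bears a formal positive charge. Measured from the minimum at the reactant end of the path, the two barriers share one level, B3LYP-D3(BJ)/def2-SVP in the gas phase, which also gave geometries and harmonic frequencies; in this class one molecule passes through the saddle point. A barrier with zero-point energy is the electronic barrier plus the change in the energy that vibrations retain at absolute zero. This step's barrier goes from 85.2 kcal/mol in electronic energy to 80.4 kcal/mol with zero-point energy: by -4.8 kcal/mol. Four in five of 199 counted steps of the class show a correction from -5.3 kcal/mol to -3.2 kcal/mol, median -4.3 kcal/mol; this step's correction lies inside that range. A margin of 1.1 kcal/mol around the electronic barrier less 4.3 kcal/mol took in at least four in five of these steps: keep it for a further step. 85.2 kcal/mol less 4.3 kcal/mol leaves 80.9 kcal/mol; computed: 80.4 kcal/mol; the gap, 0.5 kcal/mol, lies inside the margin.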